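`C/[N+:2]([CH2-:10])=[CH:3]/[C:7](C)=[O:6].CC[C:8]#[CH:5]>>CC[C:8]1=[CH:5][CH2:10][N:2](C)[C@@H:3]1[C:7](C)=[O:6]`

`C/[N+:2]([CH2-:10])=[CH:3]/[C:7](C)=O.OC[C:8]#[CH:5]>>C[N:2]1[CH2:10][CH:5]=[C:8](CO)[C@@H:3]1[C:7](C)=O`

One class holds both reactions shown: taken from left to right as drawn, either one is a 1,3-dipolar cycloaddition of an azomethine ylide to an alkyne.

The single change between the two reactions is the group on C8: an ethyl group in the ethyl member, a hydroxymethyl group in the hydroxymethyl member. The left-hand side of each member holds two molecules. One is the same azomethine ylide in both, with a formal positive charge on N2 and a formal negative charge on its methylene end, C10. The other is a terminal alkyne, whose triple bond joins C8 to C5, with C5 as the end that carries hydrogen. The right-hand side of each member is one neutral molecule, and it contains a five-membered ring with one nitrogen atom. That ring runs from N2 through C3, C8, C5 and C10 back to N2. Two bonds are new on the right-hand side: C3-C8 and C10-C5. C8-C5 drops to a double bond, and the double bond at N2 becomes a single bond, so the two formal charges are gone. On the left-hand side the changed group stands on the alkyne carbon C8; on the right-hand side it stands on the ring atom C8, so on both sides it sits directly on an atom whose bonds change.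

Either member's reaction energy is a difference between the separate, relaxed molecules of the two sides: right-hand side less left-hand side; two reaction energies within 1.0 kcal/mol of each other are too close to call; otherwise the more negative one is named as the lower; the structures of reactants and products were optimised once, at B3LYP-D3(BJ)/def2-SVP, and both levels use them; what is compared throughout is the electronic reaction energy in the gas phase.

At B3LYP-D3(BJ)/def2-SVP, -69.4 kcal/mol is computed as the reaction energy of the ethyl member, -74.8 kcal/mol as that of the hydroxymethyl member, so that the hydroxymethyl member lies 5.4 kcal/mol lower.

The ethyl member has a reaction energy of -61.2 kcal/mol at B3LYP-D3(BJ)/def2-TZVP, the hydroxymethyl member one of -65.3 kcal/mol; the difference comes to 4.1 kcal/mol, and the lower value belongs to the hydroxymethyl member.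

The difference, the hydroxymethyl member's reaction energy less the ethyl member's, is itself a reaction energy: that of a formal exchange, the hydroxymethyl member's reaction run forwards and the ethyl member's run backwards.

The shifts from B3LYP-D3(BJ)/def2-SVP to B3LYP-D3(BJ)/def2-TZVP are +8.2 kcal/mol (the ethyl member) and +9.5 kcal/mol (the hydroxymethyl member); the difference between the two changes by 1.3 kcal/mol, from -5.4 kcal/mol to -4.1 kcal/mol.

For 545 pairs from 374 reactions of the class, a pair's difference changes by a median of 0.5 kcal/mol, against 7.3 kcal/mol for a reaction energy alone, both as sizes; in eight pairs out of ten the change is 0.9 kcal/mol or less; 468 pairs can be ranked at B3LYP-D3(BJ)/def2-SVP, and at B3LYP-D3(BJ)/def2-TZVP the ranking is unchanged in 448, reversed in none and lost, as too close, in 20; that count includes this pair.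

In the case of one more pair from this class, estimate the difference at B3LYP-D3(BJ)/def2-TZVP by the one at B3LYP-D3(BJ)/def2-SVP; eight times out of ten the two lie within 0.9 kcal/mol; in 448 of the 468 ranked pairs the lower member stays the same; single reaction energies are shifted at least twice as much, 7.3 kcal/mol against 0.5 kcal/mol in the median; what is measured is the change of level, not the error of either level.

The rule, applied to this pair, misses by 1.3 kcal/mol, outside the 0.9 kcal/mol allowed; at B3LYP-D3(BJ)/def2-SVP as at B3LYP-D3(BJ)/def2-TZVP, the lower reaction energy belongs to the hydroxymethyl member.

How often such an estimate holds was counted on some computed cases of the class; for further cases it may hold less often.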